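Start with the bonds you have to make and break in `N#Cc1ccc([C:6]#[N+:5][CH-:8][C:1](C(F)(F)F)=[CH2:9])cc1>>N#Cc1ccc([C:6]2=[N:5][CH:8]=[C:1](C(F)(F)F)[CH2:9]2)cc1`. One bond forms, C6-C9, between the methylene end C9 and C6, the carbon that carries the cyano-substituted aryl ring. Nothing breaks outright, yet the chain between those two atoms has to reorganise. C6-N5 goes from triple as drawn to double. C1-C9 drops to a single bond, and C8-C1 rises to a double bond. What about the formal charges? On the left N5 is positive and C8 negative; on the right both are neutral. The trifluoromethyl group stays on C1 throughout. Now count the ring in the product: it has five members. As drawn, from left to right, this step is a 1,5-electrocyclisation of a C-vinyl nitrile ylide.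

So what does this closure cost? And what do you mean by "the barrier" when one saddle point can be quoted as several numbers? How high is it in each kind of energy? To answer, you need a convention. Unless something else is named, barriers are counted from the reactant at its lowest located minimum and given in electronic energy, in the gas phase, at ωB97M-V/def2-TZVP//B3LYP-D3(BJ)/def2-SVP. On that footing the calculation finds a 9.1 kcal/mol barrier at ωB97M-V/def2-TZVP//B3LYP-D3(BJ)/def2-SVP in the gas phase, in electronic energy, above the reactant at its lowest located minimum.

Now walk through the kinds of energy one at a time. Bring in the vibrations at their zero point, and you arrive at an 8.8 kcal/mol barrier at ωB97M-V/def2-TZVP//B3LYP-D3(BJ)/def2-SVP in the gas phase, in electronic energy with zero-point energy, above the reactant at its lowest located minimum. The enthalpy of activation is the enthalpy of the saddle point minus that of the reactant: the electronic climb with the zero-point and thermal terms included. For this step the calculation gives an 8.2 kcal/mol barrier at ωB97M-V/def2-TZVP//B3LYP-D3(BJ)/def2-SVP in the gas phase, in enthalpy, above the reactant at its lowest located minimum. At B3LYP-D3(BJ)/def2-SVP in the gas phase, enthalpy in place of electronic energy moves the barrier, counted from the reactant at its lowest located minimum, by 0.9 kcal/mol: the two values count as about the same.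

What about free energy? With every mode treated as harmonic, the climb comes out as a 9.6 kcal/mol barrier at ωB97M-V/def2-TZVP//B3LYP-D3(BJ)/def2-SVP in the gas phase, in free energy (harmonic, 1 atm), above the reactant at its lowest located minimum. What happens when the low modes get their own treatment? Then you have a 9.3 kcal/mol barrier at ωB97M-V/def2-TZVP//B3LYP-D3(BJ)/def2-SVP in the gas phase, in free energy (low modes after Grimme, 1 atm), above the reactant at its lowest located minimum. One setting is still open, the standard state. Go over to the other standard state, and the harmonic treatment yields a 9.6 kcal/mol barrier at ωB97M-V/def2-TZVP//B3LYP-D3(BJ)/def2-SVP in the gas phase, in free energy (harmonic, 1 M), above the reactant at its lowest located minimum. The treatment of the low modes, in that same standard state, yields a 9.3 kcal/mol barrier at ωB97M-V/def2-TZVP//B3LYP-D3(BJ)/def2-SVP in the gas phase, in free energy (low modes after Grimme, 1 M), above the reactant at its lowest located minimum.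

Where does the step lead once the ring has closed? The step has a reaction energy of -52.9 kcal/mol at ωB97M-V/def2-TZVP//B3LYP-D3(BJ)/def2-SVP in the gas phase, in electronic energy, between the minima at the two ends of the path. It also has a reaction energy of -44.9 kcal/mol at B3LYP-D3(BJ)/def2-SVP in the gas phase, in electronic energy, between the minima at the two ends of the path.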